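Read the groups on the reacting atoms straight off the drawing: `CC[N+:9](=[CH2:4])[O-:6].N#CC[N:3]=[CH2:1]>>CC[N:9]1[CH2:4][CH2:1][N:3](CC#N)[O:6]1`. As drawn, from left to right, this step is a 1,3-dipolar cycloaddition of a nitrone to an imine. This way round is one of two ways in which these two partners could add; calculation alone does not settle which way such partners take in an experiment. What do you see on the nitrone `[CH2:4]=[N+:9]([O-:6])CC`? An ethyl group stands on N9, which carries a formal plus charge; N9 has a double bond to C4, a methylene end, and a single bond to O6, which carries a formal minus charge. And on the imine `[CH2:1]=[N:3]CC#N`? C1 is a methylene end, double-bonded to N3, and N3 bears the cyanomethyl group, whose cyano group lies one carbon away from that nitrogen. Which bonds must you draw? Two bonds form: C4-C1 joins the two methylene ends, and O6-N3 joins the oxygen of the nitrone to the nitrogen of the imine. C4-N9 drops to a single bond, and C1-N3 drops to a single bond. What do you have at the end? The product `CC[N:9]1[CH2:4][CH2:1][N:3](CC#N)[O:6]1` has no formal charge on any atom, and you can read in it a five-membered ring of N9, C4, C1, N3 and O6, with O6 bonded to both nitrogens. A solvent model enters by single points alone, on the geometries optimised in the gas phase; all barriers rest on electronic energies from B3LYP-D3(BJ)/def2-SVP; as its zero a barrier has the separated molecules. This step has a barrier of 13.7 kcal/mol in the gas phase and one of 15.0 kcal/mol in a conductor-like polarizable continuum model of toluene, a shift of +1.3 kcal/mol with the change of medium. In the class as counted, 63 steps, the same change of medium shifts the barrier by +1.9 kcal/mol in the median, and by +1.2 kcal/mol to +2.5 kcal/mol in eight of ten; this step is not one of the counted; it lies within that span; this step carries the note above, and most steps with such a note were left out of such counts. Where a further step of this class comes in, add 1.9 kcal/mol to its barrier in the gas phase to estimate the one in the conductor-like model of toluene; the margin on that is 0.7 kcal/mol (so far does the span reach from its median); the margin takes up the spread of the shift: how near a continuum model comes to a real solvent is another matter. Taking this step as the case, 13.7 kcal/mol plus 1.9 kcal/mol is 15.6 kcal/mol; computed in the conductor-like model of toluene, the barrier is 15.0 kcal/mol, so that 0.6 kcal/mol lies between the two, inside the margin; without the 1.9 kcal/mol of the rule the gap is 1.3 kcal/mol. The transition state computed for this step is the endo one.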